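The two starting molecules are `Cl[C:4](=[CH2:8])[CH:3]=[O:2]` and `C1CO[CH:1]=[CH:6]C1`. In the first, C4 bears a chlorine atom and stands between the methylene end C8 and the aldehyde carbon C3, which is doubly bonded to O2. In the second, a ring of six atoms as drawn, the double bond joins C1 and C6; C1 is bonded directly to the ring oxygen, while C6 is bonded to a ring methylene group. The chain O2, C3, C4, C8 offers two ends, and the C1-C6 unit offers two carbons, so the partners can be joined in two orientations.

On path 3 and path 4, C8-C1 forms and O2-C6 forms; the product of path 3 is `Cl[C:4]1=[CH:3][O:2][C@@H:6]2CCCO[C@@H:1]2[CH2:8]1` and that of path 4 is `Cl[C:4]1=[CH:3][O:2][C@H:6]2CCCO[C@H:1]2[CH2:8]1`. These drawings are mirror images, and the hand shown is arbitrary, since each path gives both enantiomers. On path 1 and path 2, C8-C6 forms and O2-C1 forms, and both give `Cl[C:4]1=[CH:3][O:2][C@@H:1]2OCCC[C@@H:6]2[CH2:8]1`, in which C1 carries two oxygen atoms. In every case C4-C3 rises to a double bond, whereas C8-C4, C3-O2 and the bond between C1 and C6 each drop to a single bond. The reacting atoms form a ring of six atoms at each transition state. Path 3 and path 1 go by the name endo, path 2 and path 4 by the name exo.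

The forecaster reasoned that the ring oxygen would push electron density onto C6 and that C1 would best carry developing positive character. It reasoned that C8 would be the electrophilic end of the chloro-substituted partner and that O2 would seek a carbon able to stabilise positive charge. Paths 1 and 2 were therefore expected to have the lower barriers, and paths 3 and 4 were expected to lie above them. Within each orientation the forecaster expected that the endo approach would have the lower barrier, since it thought that the ring oxygen would interact favourably with the chloro-enal fragment.

For the energies a convention is needed: unless something else is named, an energy here is an electronic energy at ωB97M-V/def2-TZVP on geometries from B3LYP-D3(BJ)/def2-SVP in the gas phase, and a barrier is counted from the separated molecules. Concerning the sequence of barriers, the blind forecast that the barriers would rise in the order path 1, path 2, path 3 and path 4 holds as far as the calculation tells them apart: in rising order of the barrier in electronic energy above the separated molecules at ωB97M-V/def2-TZVP//B3LYP-D3(BJ)/def2-SVP in the gas phase: path 2, 21.0 kcal/mol, and path 1, 21.1 kcal/mol, about the same; path 4, 27.5 kcal/mol, and path 3, 28.4 kcal/mol, about the same.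

The geometries of the four saddle points come next, and by bond order is meant the Wiberg bond order in the IAO basis, at B3LYP-D3(BJ)/def2-SVP. The optimised structure on path 3 has lengths of 1.92 Å for C8-C1 and 2.27 Å for O2-C6 at the transition state of path 3, and the two forming bonds have made 41% of their change in bond order on average. For the other endo member, the calculation finds lengths of 1.92 Å for C8-C6 and 2.51 Å for O2-C1 at the transition state of path 1; there the two forming bonds have made 36% of their change in bond order on average. Its exo counterpart shows lengths of 1.95 Å for C8-C6 and 2.41 Å for O2-C1 at the transition state of path 2, and the two forming bonds have made 36% of their change in bond order on average. The remaining saddle point has lengths of 1.93 Å for C8-C1 and 2.23 Å for O2-C6 at the transition state of path 4, and the two forming bonds have made 42% of their change in bond order on average.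

Which of the two new bonds has come further? At the transition state of path 3, C8-C1 is further along than O2-C6, and at the transition state of path 4, O2-C6 is less advanced than C8-C1. Likewise C8-C6 is further along than O2-C1 at the transition state of path 1, and at the transition state of path 2, C8-C6 is further along than O2-C1. How evenly the two bonds develop is expressed by the synchronicity: in rising order of the synchronicity at the transition state: path 1, 0.47, and path 2, 0.51, about the same; path 3, 0.69, and path 4, 0.71, about the same. As to the place of each saddle point along its path, the transition state of path 3 is central and the transition state of path 4 is central, whereas the transition state of path 1 is early and the transition state of path 2 is early.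

The gaps between the barriers can now be stated. Across the two orientations, the barrier in electronic energy above the separated molecules at ωB97M-V/def2-TZVP//B3LYP-D3(BJ)/def2-SVP in the gas phase of path 2 lies 7.4 kcal/mol below that of path 3, and the barrier in electronic energy above the separated molecules at ωB97M-V/def2-TZVP//B3LYP-D3(BJ)/def2-SVP in the gas phase of path 2 lies 6.5 kcal/mol below that of path 4. Within the orientation that joins O2 to C1, the barrier in electronic energy above the separated molecules at ωB97M-V/def2-TZVP//B3LYP-D3(BJ)/def2-SVP in the gas phase of path 1 and that of path 2 lie 0.1 kcal/mol apart, which counts as about the same. In the computed energies path 2 and path 1 lie too close to name a winner.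

The product sides remain: in rising order of the reaction energy in electronic energy between the separate, relaxed molecules of the two sides at ωB97M-V/def2-TZVP//B3LYP-D3(BJ)/def2-SVP in the gas phase: path 1, -35.0 kcal/mol, and path 2, -35.0 kcal/mol, about the same; path 3, -31.9 kcal/mol, and path 4, -31.9 kcal/mol, about the same. Does the reaction energy go along with the barrier here? Among the four paths, in every pair that differs in both, the lower barrier in electronic energy above the separated molecules at ωB97M-V/def2-TZVP//B3LYP-D3(BJ)/def2-SVP in the gas phase goes with the lower reaction energy between the separate, relaxed molecules of the two sides.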